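The forecaster thought at once of the bicyclic skeleton and of what would leave it. The step is drawn as `COC(=O)[C:1]1=[C:9](C=O)[C@@H:4]2O[C@H:7]1[CH:2]=[CH:3]2>>COC(=O)[c:1]1[c:9](C=O)[cH:4]o[cH:7]1.[CH:3]#[CH:2]`. The step drawn here, read from left to right, is a retro-Diels-Alder loss of an alkyne from a 7-oxanorbornadiene to a furan. The drawing marks two bonds as breaking, C4-C3 and C7-C2. Both run from a bridgehead carbon to the unsubstituted bridge of C2 and C3. The bridgeheads C4 and C7 are also joined through the ring oxygen. On the other side of the skeleton, C1 and C9 are double-bonded to each other; C1 bears the ester group and is bonded to C7, and C9 bears the aldehyde group and is bonded to C4. The ring that holds the oxygen remains as the furan `COC(=O)c1cocc1C=O`, and the bridge leaves as `C#C`.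

The forecaster reasoned that the ester group and the aldehyde group would leave the two cleavages in balance, since neither stood on a carbon of a breaking bond. It reasoned that the molecule was nearly symmetric across those two bonds. Both should therefore stretch to almost the same length at the transition state, and the forecaster guessed one shared value for them. The forecaster pictured a saddle point that resembled the reactant more than the separated products. The furan ring would be only partly flattened there, and the acetylene bond would be only partly shortened. It concluded that the transition state should be early. The forecaster judged the barrier from its sense of how oxabicyclic frameworks of this kind behave. It thought that a small, unstabilized acetylene leaving the skeleton would keep that barrier up.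

What does the computed route look like? In the calculation, the path runs in one stage. The saddle point carries a single imaginary frequency of 563i cm-1. The motion in that mode is shared: of the stretching of the two breaking bonds in the imaginary mode, C4-C3 makes up 53%, and of the stretching of the two breaking bonds in the imaginary mode, C7-C2 makes up 47%.

How long are the two breaking bonds at the top of the path? At the C4 bridgehead, the optimised geometry has C4-C3 at 1.55 Å at the reactant end of the path and C4-C3 at 2.11 Å at the transition state. The forecast of 2.15 Å for C4-C3 is 0.04 Å longer than the calculated value and counts as a hit. The C7 bridgehead shows C7-C2 at 1.55 Å at the reactant end of the path and C7-C2 at 2.18 Å at the transition state. The forecast of 2.15 Å for C7-C2 is 0.03 Å shorter than the calculated value and counts as a hit. Set side by side, C4-C3 at the transition state, 2.11 Å, is shorter than C7-C2, 2.18 Å.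

A second view of the saddle point needs a convention: the charges are IAO charges and the bond orders are of Wiberg's kind, in the IAO basis, at B3LYP-D3(BJ)/def2-SVP. What of the charges on the four carbons of the breaking bonds? The bridge has C2 with a charge of -0.16 e at the reactant end of the path and C2 with a charge of -0.21 e at the transition state. Its partner atom has C3 with a charge of -0.15 e at the reactant end of the path and C3 with a charge of -0.20 e at the transition state. One bridgehead has C4 with a charge of 0.08 e at the reactant end of the path and C4 with a charge of 0.08 e at the transition state. The other has C7 with a charge of 0.08 e at the reactant end of the path and C7 with a charge of 0.07 e at the transition state.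

How much bonding remains in the two breaking links? The calculation has a bond order of 0.41 for C4-C3 and a bond order of 0.37 for C7-C2. What has happened meanwhile in the ring that stays, and in the bridge? Inside the ring there is a bond order of 1.26 for C4-C9, a bond order of 1.28 for C1-C7 and a bond order of 1.40 for C9-C1. The departing bridge shows a bond order of 2.49 for C2-C3. In terms of progress, C4-C3 stands at 58% of its change in bond order, and C7-C2 stands at 62% of its change in bond order. The two breaking bonds have made 60% of their change in bond order on average. At the transition state, C7-C2 and C4-C3 are about equally far along. The blind forecast that the transition state would be early does not hold: the transition state is central.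

How high is the climb? Energies are given in electronic energy at PBE0-D3(BJ)/def2-TZVP//B3LYP-D3(BJ)/def2-SVP in the gas phase, unless something else is named, and a barrier is counted from the reactant at its lowest located minimum. The computed profile has a barrier of 41.0 kcal/mol in electronic energy above the reactant at its lowest located minimum at PBE0-D3(BJ)/def2-TZVP//B3LYP-D3(BJ)/def2-SVP in the gas phase. The blind forecast of 32.0 kcal/mol for the barrier in electronic energy above the reactant at its lowest located minimum at PBE0-D3(BJ)/def2-TZVP//B3LYP-D3(BJ)/def2-SVP in the gas phase lies 9.0 kcal/mol under the calculated value.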